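`[CH:6]#[N+:1][CH2-:2].N#CC[CH:5]=[CH2:4]>>N#CC[C@@H:5]1[CH2:2][N:1]=[CH:6][CH2:4]1`

`[CH:6]#[N+:1][CH2-:2].C1CC([CH:5]=[CH2:4])C1>>C1CC([C@H:5]2[CH2:2][N:1]=[CH:6][CH2:4]2)C1`

As drawn, from left to right, either reaction is a 1,3-dipolar cycloaddition of a nitrile ylide to an alkene.

The single change between the two structures is the group on C5: a cyanomethyl group in the cyanomethyl member, a cyclobutyl group in the cyclobutyl member. C5 is itself a reacting atom, the substituted carbon of the alkene. The cyanomethyl group is a methylene carrying a cyano group; the cyclobutyl group is a four-membered carbon ring joined through one ring carbon. Both members share the dipole: C6 is a terminal carbon triple-bonded to N1, which carries the positive formal charge, and C2 is a methylene carbon carrying the negative one. C6-C4 forms at the methylene end of the alkene, C2-C5 forms at the other end, and C4-C5 drops to a single bond; no bond breaks. Each product is a neutral five-membered ring of C5, C2, N1, C6 and C4, a cyclic imine with its double bond between N1 and C6 and the varied group on C5.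

The numbers compared are barriers at B3LYP-D3(BJ)/def2-SVP in the gas phase; gaps of 1.0 kcal/mol or less are left uncalled; the two barriers have the same kind of zero: the separated molecules; both kinds of energy rest on the geometries computed at B3LYP-D3(BJ)/def2-SVP, and the harmonic frequencies are computed there too; 298.15 K and 1 atm, ideal gas, are the conditions of the free energies; at the saddle point the two molecules move as one: of two molecules' translation and rotation only one molecule's is left, and the free energy counts that loss where the electronic energy does not. For the cyanomethyl member the barrier in electronic energy is 3.2 kcal/mol, for the cyclobutyl member it is 5.0 kcal/mol, a gap of 1.8 kcal/mol with the cyanomethyl member as the lower. The cyanomethyl member comes to a barrier of 16.2 kcal/mol in free energy, the cyclobutyl member to one of 18.1 kcal/mol: the two lie 1.9 kcal/mol apart, and the cyanomethyl member has the lower barrier. The change from electronic energy to free energy moves the cyanomethyl member's barrier by +13.0 kcal/mol and the cyclobutyl member's by +13.1 kcal/mol; taken as the cyclobutyl member's barrier less the cyanomethyl member's, the gap is +1.8 kcal/mol in electronic energy and +1.9 kcal/mol in free energy, a move of 0.1 kcal/mol. For the 84 pairs counted in this class, which 96 reactions make up, the same change of the kind of energy moves a barrier by 13.1 kcal/mol in the median and a pair's gap by 0.3 kcal/mol, sizes without sign; eight of ten gaps move by 0.7 kcal/mol or less; the order that is called in electronic energy, in 57 pairs, stands in free energy in 55, is turned round in none and is too close to call in 2; the class's count takes in this pair too. Where a further pair of the class comes in, carry the gap over from electronic energy to free energy unchanged and allow 0.7 kcal/mol, which covers eight cases of ten; the barriers themselves move at least twice as far: 13.1 kcal/mol in the median against 0.3 kcal/mol; what is counted is what the change of the kind of energy does to a pair's gap, not the error of the harmonic treatment. The gap of this pair moves by 0.1 kcal/mol, which lies within the 0.7 kcal/mol that covers eight cases of ten; the order of the two holds, with the cyanomethyl member the lower in electronic energy as in free energy.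

How often such an estimate holds was counted on some computed cases of the class; for further cases it may hold less often.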